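Question: for the double hydrogen transfer `CC(C)=[C:7]=[O:6].[H]/N=[CH:2]\[NH2:5]>>CC(C)=[CH:7][OH:6].N=[C:2]=[NH:5]`, which bonds change, and how high is the barrier at each level applied to it?

Answer. Two bonds form, C7-H2 and O6-H5. Two bonds break, C2-H2 and N5-H5. In `[H]/N=[CH:2]\[NH2:5]` the carbon C2 carries H2 and is bonded to N5, which carries H5. In `CC(C)=[C:7]=[O:6]` the carbon C7 is doubly bonded to O6 and, on its other side, to the carbon that holds the two methyl groups. H2 passes from C2 to C7 and H5 passes from N5 to O6. In the drawn structures C7-O6 drops to a single bond, and N5-C2 rises to a double bond. The products are `CC(C)=[CH:7][OH:6]` and `N=[C:2]=[NH:5]`. At the saddle point the reacting atoms C2, H2, C7, O6, H5 and N5 form a ring of six atoms.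

The saddle point and the minima on both sides were optimised at B3LYP-D3(BJ)/def2-SVP in the gas phase; every other level is a single point on those geometries. How high is the barrier at the geometry's own level, what do the other two levels give, and where do the products lie against the reactants?

On the convention, barriers are counted from the separated molecules; unless something else is named they are given in electronic energy, in the gas phase, at B3LYP-D3(BJ)/def2-SVP. For the geometry's own level the calculation finds a barrier of 35.4 kcal/mol in electronic energy above the separated molecules at B3LYP-D3(BJ)/def2-SVP in the gas phase. The balance between the two sides is a reaction energy of 2.8 kcal/mol in electronic energy between the separate, relaxed molecules of the two sides at B3LYP-D3(BJ)/def2-SVP in the gas phase.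

Next comes the level whose name lacks only the dispersion term. The single points yield a barrier of 39.6 kcal/mol in electronic energy above the separated molecules at B3LYP/def2-SVP//B3LYP-D3(BJ)/def2-SVP in the gas phase. As for the shift, going from B3LYP-D3(BJ)/def2-SVP to B3LYP/def2-SVP//B3LYP-D3(BJ)/def2-SVP, in electronic energy in the gas phase, raises the barrier, counted from the separated molecules, by 4.2 kcal/mol. Alongside it stands a reaction energy of 3.0 kcal/mol in electronic energy between the separate, relaxed molecules of the two sides at B3LYP/def2-SVP//B3LYP-D3(BJ)/def2-SVP in the gas phase.

The third level differs in both parts of its name. Here the computed result is a barrier of 45.7 kcal/mol in electronic energy above the separated molecules at ωB97M-V/def2-TZVP//B3LYP-D3(BJ)/def2-SVP in the gas phase, and the two sides are separated by a reaction energy of 2.2 kcal/mol in electronic energy between the separate, relaxed molecules of the two sides at ωB97M-V/def2-TZVP//B3LYP-D3(BJ)/def2-SVP in the gas phase. Against the geometry's own level, going from B3LYP-D3(BJ)/def2-SVP to ωB97M-V/def2-TZVP//B3LYP-D3(BJ)/def2-SVP, in electronic energy in the gas phase, raises the barrier, counted from the separated molecules, by 10.3 kcal/mol.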